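How high is the barrier to carrying one ring past the other in these two molecules? We start at the board with the drawings: molecule A is `CC[O:5][C:7](=O)[c:8]1[c:1](-[c:12]2[c:4]([O:11]C)ccc[cH:6]2)[c:9]([C:2]#N)c(SC(C)C)[s:3]1`, and molecule B is `COc1cc[cH:16][c:19](-[c:15]2[n:18]c(SC)n(C)c(=O)[c:20]2[C:14]#N)[c:13]1OC`. In each the step is the passage of two linked aromatic rings through a common plane. The moving bond in each joins a benzene ring to a heterocycle, a five-membered thiophene ring in molecule A and a six-membered ring with two nitrogens in molecule B. The source of both energies and geometries is the neural network potential OrbMol v2. We now read the neighbours of each moving bond off the board. Of the four atoms beside the axis of molecule A, C8 bears an acyl carbon, C9 bears a cyano group, C4 bears a methoxy group and C6 bears a hydrogen. Around C15-C19 of molecule B, C20 bears a cyano group, N18 is bare, C13 bears a methoxy group and C16 bears a hydrogen. The ester carbon on one drawing stands opposite a ring nitrogen with no substituent on the other, and that is the difference we circle at the moving part. Further out, the thiophene ring holds S3 bonded to C8 and carries an isopropylthio group on its remaining carbon, while the ester at C7 ends in an ethyl group through O5. The six-membered heterocycle of molecule B carries a methylthio group between its nitrogens, a methyl group on its second nitrogen and a ring carbonyl beside C20, and its benzene ring holds a second methoxy group next to the one on C13. The molecules differ in more than the groups next to the axis. We walk molecule A along its path from end to end. At the saddle point C8 of molecule A faces C6 and C9 faces C4. The twist of one ring against the other of molecule A moves from about 60° through 2° in the transition state to about 60°. At the transition state the dihedral angle C8-C1-C12-C4 of molecule A comes to -176°. C1-C12 of molecule A is 1.48 Å in the form it leaves, 1.50 Å at the transition state and 1.48 Å in the form it reaches. We mark the two edges of the passing rings in turn. At the transition state, where C8 of molecule A meets C6, C7···H6 is down to 2.12 Å. Where C9 of molecule A passes C4, C2···O11 closes to 2.44 Å in the transition structure. The group joined through C7-C8 of molecule A turns as well. Barriers count from the first minimum, in gas-phase electronic energy. We put down a 17.8 kcal/mol barrier for molecule A. One starting conformer of each molecule was followed. The end of molecule A lies at 0.1 kcal/mol against the start, which counts as level. The potential mimics ωB97M-V with def2-TZVPD. We wipe that half of the board and walk molecule B along the same kind of path. At the saddle point C20 of molecule B faces C16 and N18 faces C13. In the form it leaves the angle between the two ring planes of molecule B is about 65°, at the transition state 2°, in the form it reaches about 60°. Where C20 of molecule B passes C16, the nearest approach is C14···H16 at 2.11 Å. The walk ends with a saddle point 8.7 kcal/mol above the start for molecule B. End minus start of molecule B is 0.0 kcal/mol, too little to call one the lower. A single transition state was found in each molecule, and others may exist. We set the two energy lines side by side on the board. From molecule B to molecule A the barrier goes up by 9.1 kcal/mol.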